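`COC(OC)[C@@H:9](C)[c:8]1[n:2][o:4][c:3](=O)[o:7]1`

Let us start on the left of the board, with the five-membered ring made of C8, N2, O4, C3 and O7. C3 carries a carbonyl oxygen as well as its two ring oxygens, O4 and O7. N2 sits between C8 and O4, so the ring holds a nitrogen-oxygen bond. Outside the ring, C8 carries the stereogenic carbon C9, and C9 bears a hydrogen, a methyl group and a carbon with two methoxy groups. The whole step as drawn is `COC(OC)[C@@H:9](C)[c:8]1[n:2][o:4][c:3](=O)[o:7]1>>COC(OC)[C@@H:9](C)[N:2]=[C:8]=[O:7].O=[C:3]=[O:4]`.

As drawn, from left to right, this step is a loss of carbon dioxide from a dioxazolone to an isocyanate (the Lossen type).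

Comparing the two sides, we see that C9-C8 breaks, C9-N2 forms, N2-O4 breaks and C3-O7 breaks. C8 stands between N2 and O7 in the product, and C8-O7 gains double-bond character. O4-C3 rises to a double bond in the small molecule that leaves.

What would we anticipate from the drawing alone? The forecaster pictured a single event with C9 moving from C8 to N2 as the ring came apart. It reasoned that N2-O4 and C3-O7 were both weak bonds, but it was mistaken about C3-O7, a carbonate-type carbon-oxygen bond that is not weak in itself. The forecaster argued that the delocalization of the ring would have to be given up. From this one would expect a barrier within reach on heating. The forecaster thought the release of carbon dioxide would drive the step, and it reasoned that the cumulated double bonds and the loss of the fragile nitrogen-oxygen bond would help. It expected a downhill step.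

So how high is the climb? Unless something else is named, an energy here is an electronic energy at ωB97M-V/def2-TZVP on geometries from B3LYP-D3(BJ)/def2-SVP in the gas phase, and a barrier is counted from the reactant at its lowest located minimum. For this saddle point the calculation has a barrier of 41.9 kcal/mol in electronic energy above the reactant at its lowest located minimum at ωB97M-V/def2-TZVP//B3LYP-D3(BJ)/def2-SVP in the gas phase. The blind forecast of 33.0 kcal/mol for the barrier in electronic energy above the reactant at its lowest located minimum at ωB97M-V/def2-TZVP//B3LYP-D3(BJ)/def2-SVP in the gas phase came out 8.9 kcal/mol too low.

Now we hold the geometries and vary the method: the barrier in electronic energy above the reactant at its lowest located minimum in the gas phase, always with the saddle point and the minima on both sides as optimised at B3LYP-D3(BJ)/def2-SVP, comes to 37.9 kcal/mol at B3LYP-D3(BJ)/def2-SVP, 34.7 kcal/mol at B3LYP-D3(BJ)/def2-TZVP, 40.3 kcal/mol at ωB97X-D/6-311+G(d,p), 42.8 kcal/mol at ωB97X-D/def2-TZVP and 41.9 kcal/mol at ωB97M-V/def2-TZVP. Let us take the shifts one at a time. To begin with, in electronic energy in the gas phase, the change from B3LYP-D3(BJ)/def2-SVP to B3LYP-D3(BJ)/def2-TZVP//B3LYP-D3(BJ)/def2-SVP lowers the barrier, counted from the reactant at its lowest located minimum, by 3.2 kcal/mol. The next entry on the board: in electronic energy in the gas phase, the change from B3LYP-D3(BJ)/def2-SVP to ωB97X-D/6-311+G(d,p)//B3LYP-D3(BJ)/def2-SVP raises the barrier, counted from the reactant at its lowest located minimum, by 2.4 kcal/mol. The third entry: in electronic energy in the gas phase, the change from B3LYP-D3(BJ)/def2-SVP to ωB97X-D/def2-TZVP//B3LYP-D3(BJ)/def2-SVP raises the barrier, counted from the reactant at its lowest located minimum, by 4.9 kcal/mol.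

We add the continuum media at the end of the board. For acetonitrile, going from the gas phase to a conductor-like polarizable continuum model of acetonitrile at B3LYP-D3(BJ)/def2-SVP, in electronic energy, moves the barrier, counted from the reactant at its lowest located minimum, by 0.8 kcal/mol, which counts as about the same. The second model gives its own entry: going from the gas phase to the SMD (solvation model based on density) continuum model of acetonitrile at B3LYP-D3(BJ)/def2-SVP, in electronic energy, moves the barrier, counted from the reactant at its lowest located minimum, by 0.9 kcal/mol, which counts as about the same. We turn to toluene: going from the gas phase to a conductor-like polarizable continuum model of toluene at B3LYP-D3(BJ)/def2-SVP, in electronic energy, moves the barrier, counted from the reactant at its lowest located minimum, by 0.5 kcal/mol, which counts as about the same. Its second model completes the set: going from the gas phase to the SMD (solvation model based on density) continuum model of toluene at B3LYP-D3(BJ)/def2-SVP, in electronic energy, moves the barrier, counted from the reactant at its lowest located minimum, by 0.5 kcal/mol, which counts as about the same.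

That leaves where the step leads. The path shows a -45.3 kcal/mol reaction energy in electronic energy between the minima at the two ends of the path at B3LYP-D3(BJ)/def2-SVP in the gas phase. The path also shows a -40.6 kcal/mol reaction energy in electronic energy between the minima at the two ends of the path at ωB97M-V/def2-TZVP//B3LYP-D3(BJ)/def2-SVP in the gas phase. The separated species show a -37.6 kcal/mol reaction energy in electronic energy between the separate, relaxed molecules of the two sides at ωB97M-V/def2-TZVP//B3LYP-D3(BJ)/def2-SVP in the gas phase. The blind forecast of -45.0 kcal/mol for the reaction energy in electronic energy between the separate, relaxed molecules of the two sides at ωB97M-V/def2-TZVP//B3LYP-D3(BJ)/def2-SVP in the gas phase came out 7.4 kcal/mol too low.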